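What has to happen to the bonds when `Clc1ccccc1[C:8]([CH:7]=[C:6]=[O:3])=[O:4].C[C:10](C(F)(F)F)=[O:2]>>C[C@@:10]1(C(F)(F)F)[O:4][C:8](c2ccccc2Cl)=[CH:7][C:6](=[O:3])[O:2]1` runs, and what barrier does the calculation give for it?

Two bonds have to be made, O4-C10 and C6-O2, and no bond breaks outright. As drawn, from left to right, this step is a [4+2] cycloaddition of an alpha-oxoketene with a carbonyl compound to a 1,3-dioxin-4-one.

Take the two molecules one at a time. `[O:3]=[C:6]=[CH:7][C:8](=[O:4])c1ccccc1Cl` has a chain of three carbons. C8 carries the aryl ring, and that ring has a chlorine on the position next to the one bonded to C8. C8 also holds O4 as a ketone oxygen. C7 is the middle carbon, with one hydrogen on it, a single bond to C8 and a double bond to C6. C6 is the ketene carbon, with two double bonds, one to C7 and one to O3. The four atoms O4, C8, C7 and C6 form the open stretch that the other molecule has to bridge.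

`C[C:10](=[O:2])C(F)(F)F` offers two atoms to that stretch. C10 is its carbonyl carbon, which holds a methyl group and a trifluoromethyl group, and O2 is its carbonyl oxygen.

Along the chain the drawn bonds change as well: O4-C8 drops to a single bond, C8-C7 rises to a double bond, and C7-C6 drops to a single bond. In the other molecule, C10-O2 drops to a single bond.

What is new in `C[C@:10]1(C(F)(F)F)[O:2][C:6](=[O:3])[CH:7]=[C:8](c2ccccc2Cl)[O:4]1` is a six-membered ring of O4, C8, C7, C6, O2 and C10. C10 now bears two ring oxygens beside its methyl and trifluoromethyl groups, and it is drawn as a stereocentre. C8 bears the aryl ring and the ring's carbon-carbon double bond, and C6 is a carbonyl carbon with O3 on it.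

On geometries from B3LYP-D3(BJ)/def2-SVP throughout: electronic energies in the gas phase, with barriers from the complex of the two partners. From the separated molecules this step's barrier at B3LYP/def2-SVP reads 2.9 kcal/mol; they first bind to a complex 4.1 kcal/mol below them, and from that complex the barriers here are counted. The depth of the complex is no sharp number here: in a double-zeta basis close partners borrow each other's basis functions, and that lowers both the complex and the transition state by a few kcal/mol against the separated molecules. At B3LYP/def2-SVP this step's barrier is 7.0 kcal/mol, at B3LYP-D3(BJ)/def2-SVP 5.4 kcal/mol: a move by -1.6 kcal/mol. That move has a median of -0.7 kcal/mol in its class (248 steps computed alike) and runs from -1.7 kcal/mol to +1.4 kcal/mol in eight of ten: this step lies inside that span. A next step of this class computed alike: its barrier at B3LYP/def2-SVP plus the class's median, give or take 2.1 kcal/mol, is what to expect at B3LYP-D3(BJ)/def2-SVP: it held in eight of ten or more of these steps. For this step too the sum came within the allowance: 6.3 kcal/mol, 0.9 kcal/mol from its barrier at B3LYP-D3(BJ)/def2-SVP; without the median added the miss is 1.6 kcal/mol; this step is one of the 248 steps counted.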